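How far along its path does the saddle point of this step lie, and does the step stand with the others of its class?

Take the bonds that have to be made and broken straight from the reaction as drawn, `C[C:6](=[O:2])[N-:9][N+:7]#[C:1]c1ccccc1Cl>>C[c:6]1[o:2][c:1](-c2ccccc2Cl)[n:7][n:9]1`: C1-O2 has to be made, C6-O2 and C1-N7 have to give up bond order, and N9-C6 has to take on bond order.

The step drawn here, read from left to right, is a ring closure of an N-acyl nitrile imine to a 1,3,4-oxadiazole.

Now read the drawing slowly, atom by atom. The reactant is `C[C:6](=[O:2])[N-:9][N+:7]#[C:1]c1ccccc1Cl`. Its reacting atoms make an open chain, running O2, C6, N9, N7, C1. O2 is doubly bonded to C6. C6 carries a methyl group and is singly bonded to N9. N9 bears a formal negative charge and is bonded to N7. N7 bears a formal positive charge and is triply bonded to C1. C1 carries a benzene ring, and that ring has a chlorine on the carbon next to the one bonded to C1. O2, N7 and N9 carry no group of their own.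

The two ends of the chain are O2 and C1, and these are the atoms that meet. Once C1-O2 forms, the chain is closed. No bond between the reacting atoms is lost altogether: the bond between the two nitrogens stays in place, and the others change their order.

The product is `C[c:6]1[n:9][n:7][c:1](-c2ccccc2Cl)[o:2]1`. It has a five-membered ring of two carbons, two nitrogens and one oxygen, and it carries no formal charge. In that ring O2 is bonded to both C6 and C1, N9 is bonded to C6, and N7 is bonded to C1. Draw the ring with localised bonds and the changes can be read one at a time. C6-O2 drops to a single bond. N9-C6 rises to a double bond. C1-N7, a triple bond in the reactant, is a double bond in this drawing. The methyl group stays on C6, and the chlorine-bearing benzene ring stays on C1.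

The one new bond is C1-O2, and that is the bond to watch along the path, from the open chain to the closed ring.

Energies are electronic, at B3LYP-D3(BJ)/def2-SVP in the gas phase, counted from the minimum at the reactant end of the path; how far a bond has come means the share made of its change in Wiberg bond order between the path's two ends. The step has a barrier of 6.5 kcal/mol and a reaction energy of -29.0 kcal/mol. The saddle point in numbers: C1-O2 2.30 Å (bond order 0.22). There the forming bond has come 17% of its way; in its class, 97 steps computed alike, the median is 16% and eight of ten lie between 15% and 17%: this step lies at the upper edge of that span, within a point of its end. Up to a reaction energy of -31.8 kcal/mol, their median, these steps make up the more downhill half, with saddle points at a median of 16%; the other half at 16%: within a point of each other: in this class the two halves do not part; this step is of the less downhill half. Three classes, computed alike and ordered by their median reaction energies, each with that median and, behind it, the median of how far the bonds have come at its saddle points: 129 steps of the kind a 1,3-dipolar cycloaddition of a nitrile oxide to an alkyne: -76.2 kcal/mol, 18%; this step's own class, 97 steps: -31.8 kcal/mol, 16%; 81 steps of the kind a four-centre beta-elimination of a 2-substituted ethylsilane: -6.6 kcal/mol, 54%. In this step's class the bonds have come within one point of the class's median in eight of ten or more of the steps: so much to allow for on a next step of the class. B3LYP-D3(BJ)/def2-SVP puts this step's reaction energy too high: on the same geometries ωB97M-V/def2-TZVP gives -38.0 kcal/mol. At ωB97M-V/def2-TZVP the median reaction energy for this step's class would be about -41 kcal/mol in place of -31.8 kcal/mol.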